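Notes on one sulfone, forecast first. The forecaster could see the structures, the bonds that change, the level, the medium and the question asked. It could not see any energy, length, bond order or charge from the calculation.

The step as drawn: `C[C:10]1=[CH:8][CH2:3][S:9](=O)(=O)[CH2:6][CH:1]=[C:5]1c1ccccc1Cl>>C/[C:10]([CH:8]=[CH2:3])=[C:5](\c1ccccc1Cl)[CH:1]=[CH2:6].O=[S:9]=O`.

As drawn, from left to right, this step is a cheletropic loss of sulfur dioxide from a 2,7-dihydrothiepine 1,1-dioxide to a hexa-1,3,5-triene whose middle double bond is cis along the chain.

In the triene that forms, the chain runs cis through the middle double bond, so the two other groups on that bond, one of them a methyl group, stand cis to each other; whether the bond is labelled E or Z depends only on the priority ranks of its groups.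

Reading the drawing: the reactant is a seven-membered ring holding one sulfone group. C3 and C6 are the two methylene carbons, each bonded to S9. C10 carries the methyl group and C5 carries the chlorophenyl group. C3-S9 and C6-S9 break, and sulfur leaves with its two oxygens as sulfur dioxide. C3-C8, C10-C5 and C1-C6 rise to double bonds. C8-C10 and C5-C1 drop to single bonds.

Now the forecaster's line of thought, kept apart from the numbers. The forecaster reasoned that the two methylene ends would be related by symmetry in the parent ring, so the two carbon-sulfur bonds should stretch nearly alike. It reasoned that the groups on C10 and C5 would perturb that picture only slightly. The forecaster thought the aryl group near C6 would leave C6-S9 marginally the longer bond. Both bonds were expected to be stretched beyond their normal length at the saddle point. The forecaster judged that losing a stable small molecule and forming a delocalised product would put the saddle point in a central position on the path. The forecaster reasoned that the methyl and chlorophenyl groups should stabilise the forming triene by conjugation. It expected this to lower the barrier somewhat relative to an unsubstituted ring.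

On to the calculation, starting with geometry, since the bonds to sulfur are what the step is about. How long do they get? The optimised reactant has C3-S9 measuring 1.85 Å at the reactant end of the path, with C6-S9 measuring 1.85 Å.

The optimised saddle point has C3-S9 measuring 2.52 Å at the transition state. The forecast of 2.32 Å for C3-S9 was 0.20 Å too short.

The partner bond on the other side of sulfur has C6-S9 measuring 2.30 Å. The forecast of 2.38 Å for C6-S9 was 0.08 Å too long, which counts as a hit.

Side by side, C3-S9 at the transition state, 2.52 Å, is longer than C6-S9, 2.30 Å. The forecaster's guess that C6-S9 would be the longer bond does not hold.

What does the motion across the saddle point look like? The structure has a single imaginary frequency of 244i cm-1, and the path runs in one stage. Within that mode, of the stretching of the two breaking bonds in the imaginary mode, C3-S9 makes up 35%.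

Next, the electronic side of the same structure. By bond order is meant the Wiberg bond order in the IAO basis, by charge the IAO charge, at B3LYP-D3(BJ)/def2-SVP. The bonds to sulfur stand at a C3-S9 bond order of 0.19 at the transition state and a C6-S9 bond order of 0.30.

Along the carbon chain, the three bonds bound for double-bond status carry a C3-C8 bond order of 1.59, a C10-C5 bond order of 1.43 and a C1-C6 bond order of 1.48. Beside these stand a C8-C10 bond order of 1.28 and a C5-C1 bond order of 1.31.

Charges are worth noting only as pairs, reactant beside saddle point. On sulfur the pair is S9 with a charge of 1.91 e at the reactant end of the path and S9 with a charge of 1.46 e at the transition state. At one methylene end the calculation has C3 with a charge of -0.44 e at the reactant end of the path and C3 with a charge of -0.29 e at the transition state. At the other end it has C6 with a charge of -0.44 e at the reactant end of the path and C6 with a charge of -0.34 e at the transition state.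

How far have the two breaking bonds come by the saddle point? The pair has a synchronicity of 0.90 at the transition state. C3-S9 has made 74% of its change in bond order at the transition state, and C6-S9 has made 60% of its change in bond order. Averaged over the pair, the figure is this: the two breaking bonds have made 67% of their change in bond order on average. The blind forecast that the transition state would be central does not hold: the saddle point is late.

That leaves the energies, which I kept for the end of these notes. For the record, energies are given in free energy (harmonic, 1 M) at ωB97X-D/def2-SVP//B3LYP-D3(BJ)/def2-SVP in the gas phase, unless something else is named, and a barrier is counted from the minimum at the reactant end of the path.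

Between the two ends of the path the calculation has a reaction energy in free energy (harmonic, 1 M) between the minima at the two ends of the path at ωB97X-D/def2-SVP//B3LYP-D3(BJ)/def2-SVP in the gas phase that comes to 11.8 kcal/mol.

And how high is the climb to the saddle point? It comes out as a barrier of 28.7 kcal/mol in free energy (harmonic, 1 M) above the minimum at the reactant end of the path at ωB97X-D/def2-SVP//B3LYP-D3(BJ)/def2-SVP in the gas phase. The blind forecast of 31.0 kcal/mol for the barrier in free energy (harmonic, 1 M) above the minimum at the reactant end of the path at ωB97X-D/def2-SVP//B3LYP-D3(BJ)/def2-SVP in the gas phase was 2.3 kcal/mol too high.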